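`C=C/[CH:6]=[N+:3](/C)[O-:4].CO/[CH:5]=[CH:9]/C>>C=C[C@H:6]1[N:3](C)[O:4][C@@H:5](OC)[C@@H:9]1C`

`C=C/[CH:6]=[N+:3](/C)[O-:4].C/[CH:9]=[CH:5]/C>>C=C[C@@H:6]1[N:3](C)[O:4][C@H:5](C)[C@H:9]1C`

Taken from left to right as drawn, each of the two reactions is a 1,3-dipolar cycloaddition of a nitrone to an alkene.

One change separates the two: C5 carries a methoxy group in the methoxy member and a methyl group in the methyl member. Name tags for later: the first reaction drawn is the methoxy member, the second the methyl member. Left-hand side, both members: the same nitrone, with a vinyl group on C6, a methyl group on N3, and O4 bonded to N3. N3 has a formal plus charge and O4 a formal minus charge. Its partner is an alkene with a methyl group on C9. Right-hand side, both members: one molecule, with a ring of five atoms running N3, O4, C5, C9, C6. New on that side: C6-C9 forms, and O4-C5 forms. Gone from it: the double bonds at C6-N3 and C9-C5, each of which drops to a single bond, and both formal charges. Now the position of the varied group. On the left-hand side it sits on C5, an alkene carbon and one of the atoms whose bonds change. On the right-hand side it sits on C5 as well, now a ring carbon bonded to O4 and C9, so again directly on an atom whose bonds change.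

A reaction energy is, for both members, the difference between the separate, relaxed molecules of the two sides, left-hand side subtracted from right-hand side; two reaction energies within 1.0 kcal/mol of each other are too close to call; otherwise the more negative one is named as the lower; the same structures, those optimised at B3LYP-D3(BJ)/def2-SVP, are used at both levels; gas phase and electronic energy are common to the four reaction energies.

The methoxy member has a reaction energy of -28.4 kcal/mol at B3LYP-D3(BJ)/def2-SVP, the methyl member one of -24.3 kcal/mol: the methoxy member is lower in reaction energy by 4.1 kcal/mol.

At B3LYP-D3(BJ)/def2-TZVP the reaction energy of the methoxy member is -21.9 kcal/mol and that of the methyl member -17.7 kcal/mol, so that the methoxy member lies 4.2 kcal/mol lower.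

The difference, the methyl member's reaction energy less the methoxy member's, is what a formal exchange would cost or give: the methyl member's reaction forwards together with the methoxy member's backwards.

From B3LYP-D3(BJ)/def2-SVP to B3LYP-D3(BJ)/def2-TZVP, +6.5 kcal/mol is the shift of the methoxy member's reaction energy and +6.6 kcal/mol that of the methyl member's; that takes the difference from +4.1 kcal/mol to +4.2 kcal/mol: a change of 0.1 kcal/mol.

From 654 reactions of this class 542 pairs were formed and counted: 0.6 kcal/mol is the median size of a difference's change, 7.4 kcal/mol that of a reaction energy's shift; in eight pairs out of ten the change is 1.2 kcal/mol or less; a lower member can be named at B3LYP-D3(BJ)/def2-SVP in 389 pairs: at B3LYP-D3(BJ)/def2-TZVP the same member is lower in 358, the other in none, and the call is too close in 31; the pairs counted for the class include this pair.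

On a further pair from this class, the difference at B3LYP-D3(BJ)/def2-TZVP can be put equal to the one at B3LYP-D3(BJ)/def2-SVP, a rule that is off by 1.2 kcal/mol or less eight times out of ten; the ranking is kept in 358 of 389 ranked pairs; single reaction energies are shifted at least twice as much, 7.4 kcal/mol against 0.6 kcal/mol in the median; the 1.2 kcal/mol reflects how the differences scatter, not how accurate either level is.

Held against that rule, this pair's difference changes by 0.1 kcal/mol, within the rule's 1.2 kcal/mol; at B3LYP-D3(BJ)/def2-SVP as at B3LYP-D3(BJ)/def2-TZVP, the lower reaction energy belongs to the methoxy member.

How often such an estimate holds was counted on some computed cases of the class; for further cases it may hold less often.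

With the geometries unchanged, a better level, ωB97M-V/def2-TZVP, gives reaction energies of -35.8 kcal/mol for the methoxy member and -30.7 kcal/mol for the methyl member.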